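As drawn, the dipole `Br[C:1]#[N+:5][O-:3]` carries a bromine atom on C1, with N5 between C1 and the formally negative O3. In its partner `CC(=O)OC[CH:6]=[C:7](C)C`, C7 bears two methyl groups, while C6 bears one hydrogen and the methylene group that leads to the acetate ester. The product `CC(=O)OC[C@@H:6]1[O:3][N:5]=[C:1](Br)[C:7]1(C)C` holds a ring of five atoms. C1-C7 forms and O3-C6 forms in the same step. C1-N5 drops to a double bond and C7-C6 drops to a single bond. C7 thereby ends up as a quaternary carbon next to the bromine-bearing C1.

The forecaster reasoned that a small, linear dipole made more electrophilic by bromine should meet a simple alkene easily. It reasoned that joining the bromine-bearing end to the dimethyl-substituted carbon would cost something extra, while the methyl groups should polarise the alkene toward C1, though this second premise is probably mistaken, since they push the pi electrons toward C6, which bonds to O3. Weighing the two, it expected a barrier somewhat above that of an unsubstituted alkene. For the reaction energy the forecaster argued that two sigma bonds would replace two pi bonds in a relaxed ring, so that a large release of energy should follow, and that the substituents would trim it slightly.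

A convention is needed before any energy is quoted: the level is ωB97M-V/def2-TZVP//B3LYP-D3(BJ)/def2-SVP in the gas phase and the energies are given in electronic energy, unless something else is named; a barrier is counted from the separated molecules. For the saddle point, whose reacting atoms form a ring of five atoms, the calculation gives a barrier of 12.1 kcal/mol in electronic energy above the separated molecules at ωB97M-V/def2-TZVP//B3LYP-D3(BJ)/def2-SVP in the gas phase. The blind forecast of 14.0 kcal/mol for the barrier in electronic energy above the separated molecules at ωB97M-V/def2-TZVP//B3LYP-D3(BJ)/def2-SVP in the gas phase was 1.9 kcal/mol too high, which counts as a hit. Across the whole step the same treatment yields a reaction energy of -58.3 kcal/mol in electronic energy between the separate, relaxed molecules of the two sides at ωB97M-V/def2-TZVP//B3LYP-D3(BJ)/def2-SVP in the gas phase. On that quantity, the blind forecast of -42.0 kcal/mol for the reaction energy in electronic energy between the separate, relaxed molecules of the two sides at ωB97M-V/def2-TZVP//B3LYP-D3(BJ)/def2-SVP in the gas phase was 16.3 kcal/mol too high.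

The starting point of the count is the next matter. With the zero placed at the encounter of dipole and alkene, the same saddle point stands at a barrier of 15.9 kcal/mol in electronic energy above the complex of the two partners at ωB97M-V/def2-TZVP//B3LYP-D3(BJ)/def2-SVP in the gas phase. At the level of the geometry itself, counted from the complex of the two partners the barrier in electronic energy at B3LYP-D3(BJ)/def2-SVP in the gas phase is 5.8 kcal/mol higher than counted from the separated molecules. One caution: in a basis of this size each partner borrows the other's basis functions once the two are close, which lowers the complex and the transition state by a few kcal/mol against the separated molecules (basis-set superposition).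

The level of theory can be exchanged on fixed geometries: with the saddle point and the minima on both sides kept as optimised at B3LYP-D3(BJ)/def2-SVP, the barrier in electronic energy above the separated molecules in the gas phase comes to 6.5 kcal/mol at B3LYP-D3(BJ)/def2-SVP, 15.3 kcal/mol at M06-2X/def2-TZVP, 7.8 kcal/mol at PBE0-D3(BJ)/def2-SVP, 14.3 kcal/mol at ωB97X-D/def2-TZVP and 12.1 kcal/mol at ωB97M-V/def2-TZVP. Expressed as shifts, going from B3LYP-D3(BJ)/def2-SVP to PBE0-D3(BJ)/def2-SVP//B3LYP-D3(BJ)/def2-SVP, in electronic energy in the gas phase, raises the barrier, counted from the separated molecules, by 1.3 kcal/mol, and going from B3LYP-D3(BJ)/def2-SVP to ωB97X-D/def2-TZVP//B3LYP-D3(BJ)/def2-SVP, in electronic energy in the gas phase, raises the barrier, counted from the separated molecules, by 7.8 kcal/mol. Likewise, going from B3LYP-D3(BJ)/def2-SVP to M06-2X/def2-TZVP//B3LYP-D3(BJ)/def2-SVP, in electronic energy in the gas phase, raises the barrier, counted from the separated molecules, by 8.8 kcal/mol.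

The medium comes last. For toluene, going from the gas phase to a conductor-like polarizable continuum model of toluene at B3LYP-D3(BJ)/def2-SVP, in electronic energy, moves the barrier, counted from the separated molecules, by 0.8 kcal/mol, which counts as about the same, and going from the gas phase to the SMD (solvation model based on density) continuum model of toluene at B3LYP-D3(BJ)/def2-SVP, in electronic energy, moves the barrier, counted from the separated molecules, by 1.0 kcal/mol, which counts as about the same. For acetonitrile, going from the gas phase to a conductor-like polarizable continuum model of acetonitrile at B3LYP-D3(BJ)/def2-SVP, in electronic energy, raises the barrier, counted from the separated molecules, by 1.5 kcal/mol, whereas going from the gas phase to the SMD (solvation model based on density) continuum model of acetonitrile at B3LYP-D3(BJ)/def2-SVP, in electronic energy, moves the barrier, counted from the separated molecules, by 0.8 kcal/mol, which counts as about the same.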